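`C[c:6]1[n:1][n:4][n:5](-c2ccc(C(F)F)cc2)[n:8]1`

What can be trusted before any energy is known? Only the drawing. The five-membered ring holds one carbon and four nitrogens. A methyl group sits on C6, and N5 bears an aryl ring with a difluoromethyl group. N8 lies between C6 and N5. The step is drawn as `C[c:6]1[n:1][n:4][n:5](-c2ccc(C(F)F)cc2)[n:8]1>>C[C:6]#[N+:8][N-:5]c1ccc(C(F)F)cc1.[N:1]#[N:4]`.

The step drawn here, read from left to right, is a loss of dinitrogen from a 2,5-disubstituted tetrazole to a nitrile imine.

The bonds C6-N1 and N5-N4 break, and N1 and N4 leave as dinitrogen. In the drawn product, C6 and N8 share a triple bond, N8 carries a formal positive charge and N5 a formal negative charge.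

What should all this cost? The forecaster reasoned that loss of the ring and the high energy of the dipole would pull against the stability of dinitrogen. It reasoned that dinitrogen would be a poor partner for the nitrile imine, so the step should cost energy but not dramatically. The forecaster expected the aryl group to spread the negative charge on N5 and to lower both the transition state and the product. It expected the difluoromethyl group to help a little more. It expected the methyl group on C6 to push the energies up slightly.

Before any height means anything, its terms must be fixed. Barriers are counted from the minimum at the reactant end of the path; unless something else is named they are given in electronic energy, in the gas phase, at ωB97M-V/def2-TZVP//B3LYP-D3(BJ)/def2-SVP. How high is the saddle point, then? The calculation arrives at a barrier in electronic energy above the minimum at the reactant end of the path at ωB97M-V/def2-TZVP//B3LYP-D3(BJ)/def2-SVP in the gas phase that comes to 45.8 kcal/mol. The blind forecast of 39.0 kcal/mol for the barrier in electronic energy above the minimum at the reactant end of the path at ωB97M-V/def2-TZVP//B3LYP-D3(BJ)/def2-SVP in the gas phase came out 6.8 kcal/mol too low.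

Is that bare figure all that has to be known? Zero-point energy is the next question, and the step shows a barrier in electronic energy with zero-point energy above the minimum at the reactant end of the path at ωB97M-V/def2-TZVP//B3LYP-D3(BJ)/def2-SVP in the gas phase that comes to 42.2 kcal/mol.

What is meant by the next quantity? The enthalpy of activation is the enthalpy of the saddle point minus that of the reactant minimum, and it adds the zero-point energy, the thermal energy and the pressure-volume term to the electronic energy. Here the step has a barrier in enthalpy above the minimum at the reactant end of the path at ωB97M-V/def2-TZVP//B3LYP-D3(BJ)/def2-SVP in the gas phase that comes to 42.8 kcal/mol.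

And the free energy? The harmonic treatment brings a barrier in free energy (harmonic, 1 atm) above the minimum at the reactant end of the path at ωB97M-V/def2-TZVP//B3LYP-D3(BJ)/def2-SVP in the gas phase that comes to 40.8 kcal/mol. What if the low modes are handled apart? That treatment brings a barrier in free energy (low modes after Grimme, 1 atm) above the minimum at the reactant end of the path at ωB97M-V/def2-TZVP//B3LYP-D3(BJ)/def2-SVP in the gas phase that comes to 41.2 kcal/mol. The standard state is the remaining choice, and here the calculation has a barrier in free energy (harmonic, 1 M) above the minimum at the reactant end of the path at ωB97M-V/def2-TZVP//B3LYP-D3(BJ)/def2-SVP in the gas phase that comes to 40.8 kcal/mol beside a barrier in free energy (low modes after Grimme, 1 M) above the minimum at the reactant end of the path at ωB97M-V/def2-TZVP//B3LYP-D3(BJ)/def2-SVP in the gas phase that comes to 41.2 kcal/mol.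

Where does the step lead? The path shows a 17.1 kcal/mol reaction energy in electronic energy between the minima at the two ends of the path at B3LYP-D3(BJ)/def2-SVP in the gas phase. It also shows an 18.9 kcal/mol reaction energy in electronic energy between the minima at the two ends of the path at ωB97M-V/def2-TZVP//B3LYP-D3(BJ)/def2-SVP in the gas phase. The blind forecast of 23.0 kcal/mol for the reaction energy in electronic energy between the minima at the two ends of the path at ωB97M-V/def2-TZVP//B3LYP-D3(BJ)/def2-SVP in the gas phase came out 4.1 kcal/mol too high.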